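How high is the barrier for this motion? I turn to the drawing. Here it is: `COc1ccc(Cn2cc(CSC(=S)N3C[CH2:1][N:2]([C:3](=[O:4])[NH2:7])[CH2:6]C3)nn2)cc1`. I read it from the left. A methoxy group sits on a benzene ring. A methylene links that ring to a five-membered ring with three nitrogens. Another methylene leads from there to a sulfur. That sulfur sits on a carbon with a doubly bonded sulfur, and this carbon sits on a nitrogen of a six-membered ring. The ring holds two nitrogens, opposite each other. The far one is N2. Ring carbons C1 and C6 flank it. N2 also carries C3, and C3 bears O4 and N7. N7 ends in two hydrogens, H7 among them. The marked bond is C3-N2.

What happens here is a turn around the carbon-nitrogen bond of a urea. I want numbers now. The origin of both energies and geometries is OrbMol v2 (a neural network potential).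

The drawing leaves questions open. Which ring carbon sits beside O4? How do the groups on N2 stand at the top? Does C3-N2 stretch there? Does N2 keep its shape? Does C3-N7 respond? Do the two ends differ in energy?

I take the sides first. The side of O4 is held by C1 before the turn and by C6 after the turn. C1 and C6 are alike in the drawing, so any gap between the ends comes from the shape of the rest.

Now the angles. The dihedral angle O4-C3-N2-C1 reads 63° at the saddle point, against about -5° before the turn and about 150° after the turn. At the saddle point the torsion angle O4-C3-N2-C6 comes to -63°; it is about -150° before the turn and about 5° after the turn. At the transition state both groups on N2 lean toward O4, one on each face of the carbonyl plane.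

Then the marked bond. At the saddle point C3-N2 is 1.44 Å; it is 1.38 Å before the turn and 1.38 Å after the turn. I move to the atom at its end. The total of the bond angles around N2 is 350° before the turn, about 335° at the transition state and 350° after the turn. I look across C3 to the other nitrogen. C3-N7 is 1.39 Å before the turn, 1.35 Å in the transition structure and 1.39 Å after the turn. Before the turn the tilt about C3-N7, counted from flat, is about 10°, at the saddle point about 0°, after the turn about 10°.

Energies come last. Counting starts at the starting minimum, in gas-phase electronic energy. The turn costs an 8.7 kcal/mol barrier. The path was traced from one starting conformer. I compare the two ends. End minus start comes to 0.4 kcal/mol, and the two count as level. I keep the origin of these figures in mind. OrbMol v2 mimics ωB97M-V in def2-TZVPD. One note on the path remains. Only one of the two ways over the top was calculated.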